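In the five-membered ring of `CO[C:6]1=[CH:9]C[CH:4]=[CH:8]1`, a methoxy group sits on C6, an inner diene carbon bonded to the diene end C9. The other inner carbon, C8, carries one hydrogen and is bonded to the other diene end, C4. A methylene carbon links C9 and C4. In `O=C[C:7](Br)=[CH2:3]`, C7 bears a bromine atom and a formyl group, and its double-bond partner C3 is a methylene end. The product side holds a single molecule, `CO[C:6]1=[CH:8][C@H:4]2C[C@@H:9]1[C@:7](Br)(C=O)[CH2:3]2`. The step drawn here, read from left to right, is a Diels-Alder reaction.

Two new bonds join the partners. C9-C7 forms between the carbon bearing bromine and the formyl group and the diene end next to C6, and C4-C3 forms at the other end. C7-C3, C9-C6 and C8-C4 each drop to a single bond, and C6-C8 rises to a double bond. A six-membered ring closes through C9, C7, C3, C4, C8 and C6, and the methylene carbon of the former five-membered ring spans it as a one-carbon bridge between C4 and C9. The methoxy group now stands on the only carbon-carbon double bond of the product. Three stereocentres are drawn in the product: C4, C9 and C7.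

All energies are electronic energies in the gas phase; reaction energies are differences between the separate, relaxed molecules of the two sides; the two levels differ in how the energy is computed, not in the structures: the geometries are those of B3LYP-D3(BJ)/def2-SVP. For this step the calculation gives a reaction energy of -20.4 kcal/mol at B3LYP/def2-SVP and of -30.8 kcal/mol at B3LYP-D3(BJ)/def2-SVP: the reaction energy shifts by -10.4 kcal/mol. Over 4,069 counted steps of this class, the median shift is -9.3 kcal/mol, with eight of ten between -11.3 kcal/mol and -7.7 kcal/mol; among those counted, this step lies inside that span. With a further step of this class in hand, the estimate of the reaction energy at B3LYP-D3(BJ)/def2-SVP is the value at B3LYP/def2-SVP less 9.3 kcal/mol, with a margin of 2.0 kcal/mol, that span's farthest reach from its median; the margin tells how well the one level can stand in for the other in this class, not how accurate either is. This step by the rule: -20.4 kcal/mol less 9.3 kcal/mol comes to -29.7 kcal/mol; the value computed at B3LYP-D3(BJ)/def2-SVP is -30.8 kcal/mol, 1.1 kcal/mol away, inside the margin.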